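Somebody who sees only `COc1cccc([C:4]2=[CH:9][CH:2]=[CH:3][C@H:5]2[SiH3:7])c1>>COc1cccc([C:4]2=[CH:5][C@H:3]([SiH3:7])[CH:2]=[CH:9]2)c1` thinks at once of the silyl group: where has it gone? On the left it stands on C5, the saturated ring carbon beside C4, and C4 bears the aryl group with its methoxy substituent. On the right it stands on C3, the other ring neighbour of C5. The ring has five carbon atoms on both sides of the arrow. Si7-C3 forms and Si7-C5 breaks. C5-C4 rises to a double bond, as does C2-C9, while C3-C2 and C9-C4 each drop to a single bond.

The step drawn here, read from left to right, is a [1,5]-sigmatropic shift of a silyl group around a cyclopentadiene ring.

The forecaster reasoned that a large, polarizable silicon could bridge two carbons at once through a long, soft bond. The five-membered ring should hold the two termini close, and little distortion should be needed. The forecaster thought the migration would be easy for those reasons. Conjugation with the aryl group should help a delocalized ring, and that help should trim the barrier slightly. The forecaster pictured a bridged transition state with silicon between C3 and C5. The forecaster expected that transition state to be central because the ring around the migrating group looked symmetric. Both silicon-carbon distances should be similar and stretched beyond a normal single bond. The forecaster judged that the aryl side would still hold silicon a little better, and that Si7-C3 would be slightly longer than Si7-C5.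

Those are claims, and each needs a number. Three things must be checked: how high the climb is, how long the two bonds to silicon are at the top, and what the top looks like. A height means nothing until its terms are fixed: unless something else is named, an energy here is a free energy (low modes after Grimme, 1 M) at PBE0-D3(BJ)/def2-SVP on geometries from B3LYP-D3(BJ)/def2-SVP in the gas phase, and a barrier is counted from the reactant at its lowest located minimum.

Do the two ends of the step lie at one height? The calculation places between them a reaction energy in free energy (low modes after Grimme, 1 M) between the separate, relaxed molecules of the two sides at PBE0-D3(BJ)/def2-SVP//B3LYP-D3(BJ)/def2-SVP in the gas phase that comes to 1.5 kcal/mol.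

How high is the climb, and how much does the answer depend on the functional? In the calculation, with the saddle point and the minima on both sides kept as optimised at B3LYP-D3(BJ)/def2-SVP, the barrier in free energy (low modes after Grimme, 1 M) above the reactant at its lowest located minimum in the gas phase comes to 15.0 kcal/mol at B3LYP-D3(BJ)/def2-SVP, 14.4 kcal/mol at B3LYP/6-31G(d), 11.9 kcal/mol at M06-2X/def2-TZVP, 13.7 kcal/mol at ωB97X-D/def2-TZVP and 12.3 kcal/mol at PBE0-D3(BJ)/def2-SVP. The blind forecast of 15.0 kcal/mol for the barrier in free energy (low modes after Grimme, 1 M) above the reactant at its lowest located minimum at PBE0-D3(BJ)/def2-SVP//B3LYP-D3(BJ)/def2-SVP in the gas phase was 2.7 kcal/mol too high.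

Is the top a true saddle point, and does the path pause anywhere on the way? The optimised structure has a single imaginary frequency of 357i cm-1. Along the path the bonds change in one stage.

What yardstick do the two bonds to silicon offer? The path opens with Si7-C5 at 1.92 Å at the reactant end of the path and closes with Si7-C3 at 1.92 Å at the product end of the path. And at the top? The saddle point has Si7-C3 at 2.14 Å at the transition state. The forecast of 2.36 Å for Si7-C3 was 0.22 Å too long. Its partner stands with Si7-C5 at 2.15 Å. The forecast of 2.30 Å for Si7-C5 was 0.15 Å too long, which counts as a hit.

Lengths alone leave open how much bonding remains, and that needs a scale: the charges are IAO charges and the bond orders are of Wiberg's kind, in the IAO basis, at B3LYP-D3(BJ)/def2-SVP. The saddle point holds an Si7-C3 bond order of 0.45 at the transition state and an Si7-C5 bond order of 0.42.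

Do the ring bonds share in the change? On the one side stand a C5-C4 bond order of 1.31 and a C2-C9 bond order of 1.47. On the other stand a C3-C2 bond order of 1.32 and a C9-C4 bond order of 1.37.

What do the atoms at the two termini carry? The carbon that silicon leaves has -0.35 e on C5 at the reactant end of the path and -0.25 e on C5 at the transition state. The carbon that receives it has -0.16 e on C3 at the reactant end of the path and -0.25 e on C3 at the transition state.

One question remains: where on the path does the top lie? Si7-C3 stands at 52% of its change in bond order, and Si7-C5 stands at 51% of its change in bond order. The pair shows a synchronicity of 0.99 at the transition state. The two forming and breaking bonds have made 52% of their change in bond order on average at the transition state. The blind forecast that the transition state would be central holds: the saddle point is central.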